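Look at what sits on the reacting atoms in `C/[N:3]=[N+:5](\C)[N-:1]C1CCC1.Cl[C:4]#[CH:7]>>C[N:3]1[N:5](C)[N:1](C2CCC2)[C:4](Cl)=[CH:7]1`. As drawn, from left to right, this step is a 1,3-dipolar cycloaddition of an azimine to an alkyne.

The azimine is a chain of three nitrogens, N3, N5 and N1, and each of them carries a carbon group. N3 bears a methyl group and is joined to N5 by a double bond. N5, the middle nitrogen, bears a second methyl group and the formal positive charge. N1 bears the formal negative charge and a cyclobutyl group, a saturated ring of four carbons attached to N1 through one ring carbon. A single bond links N5 to N1. The alkyne has two carbons. C4 bears a chlorine atom, C7 bears a hydrogen atom, and a triple bond joins them.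

The two ends of the nitrogen chain, N3 and N1, are the atoms that meet the alkyne. The methyl-bearing end meets the hydrogen-bearing carbon: N3-C7 forms. The cyclobutyl-bearing end meets the chlorine-bearing carbon: N1-C4 forms. Two bonds form in this step, and none breaks as drawn. N3-N5 drops to a single bond, and C7-C4 drops to a double bond. At the saddle point the reacting atoms form a ring of five atoms. The product is an uncharged ring of five atoms in which each nitrogen keeps its carbon group, C4 keeps its chlorine and C7 keeps its hydrogen.

Electronic energies in the gas phase, barriers from the separated molecules; both levels on geometries from B3LYP-D3(BJ)/def2-SVP. This step's barrier reads 12.2 kcal/mol at B3LYP-D3(BJ)/def2-SVP and 16.7 kcal/mol at ωB97M-V/def2-TZVP, a move by +4.5 kcal/mol. For that change the class's median is +6.0 kcal/mol over 255 steps computed alike; eight of ten lie between +3.8 kcal/mol and +7.3 kcal/mol; this step lies inside that span. In eight of ten or more of these steps the class's median, added to the barrier at B3LYP-D3(BJ)/def2-SVP, gave the barrier at ωB97M-V/def2-TZVP to within 2.2 kcal/mol: on a next step of the class computed alike allow for that much. On this step itself 12.2 kcal/mol with the median added gives 18.2 kcal/mol, 1.5 kcal/mol from the 16.7 kcal/mol at ωB97M-V/def2-TZVP: within that allowance.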